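Here is the step as we draw it on the board: `N1[C@@H:1]2[CH:7]=[CH:5][CH2:9][C@H:8]12>>N1[CH:1]=[CH:7][CH:5]=[CH:9][CH2:8]1`. Among the ring carbons of the alkene and its neighbours, whose charge changes most toward the negative side on the way to the transition state?

We start from a cyclopentene fused to an aziridine and we end at a six-membered ring that holds the nitrogen and a diene. One bond forms, C8-H9, and two bonds break, C9-H9 and C1-C8.

Atom by atom, the IAO charge, at B3LYP-D3(BJ)/def2-SVP, in e at the reactant end of the path, then at the transition state, then at the product end: H9 0.13, 0.23, 0.13; C9 -0.26, -0.21, -0.18; C5 -0.15, -0.25, -0.13; C7 -0.17, -0.15, -0.26; C1 -0.04, -0.10, -0.02; C8 -0.03, -0.05, -0.13.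

C5 is the alkene carbon that sits next to the methylene group, and the largest shift toward negative charge among the named atoms on the way to the transition state is C5's: 0.10 e. Summed without regard to sign, the charge on the named atoms is larger at the transition state than at either end of the path.

Again reactant end, transition state, product end of the path: the Wiberg orders (IAO basis, at B3LYP-D3(BJ)/def2-SVP) of the bonds that change: C8-H9 0.00, 0.30, 0.95; C9-H9 0.94, 0.59, 0.00; C1-C8 0.95, 0.29, 0.00; C9-C5 1.03, 1.28, 1.82; C5-C7 1.90, 1.37, 1.13; C7-C1 1.03, 1.57, 1.66.

C1-C8 is the carbon-carbon bond shared by the two fused rings, and C8-H9 joins the migrating hydrogen to the aziridine carbon beside the methylene group; of the bonds that form or break, C1-C8, which breaks, has come furthest at the transition state, 70% of its change in bond order, and C8-H9, which forms, least, 32%. Over the bonds that form or break (C8-H9, C9-H9 and C1-C8), and not over those that only change their order, the synchronicity at the transition state comes to 0.74; at 1 all of them would have gone through the same share of their change in bond order.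

At C5 two of the changing bonds meet, one to the methylene carbon C9 and one to its alkene partner C7. Added up over the changing bonds that end at one atom, the Wiberg orders at the reactant end of the path, at the transition state and at the product end come to: C5 (C9-C5 and C5-C7): 2.93, 2.65, 2.95, lowest at the transition state.

For the hydrogen H9 crossing from C9 to C8 while the fused bond opens, the calculation gives a barrier of 59.3 kcal/mol in electronic energy above the minimum at the reactant end of the path at ωB97M-V/def2-TZVP//B3LYP-D3(BJ)/def2-SVP in the gas phase.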